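`C[C:5]#[N+:9][C-:1](C1CCCC1)[C:2](C)=[O:7]`

Which bonds have to be made and broken among C5, N9, C1, C2 and O7 in `C[C:5]#[N+:9][C-:1](C1CCCC1)[C:2](C)=[O:7]>>C[c:5]1[n:9][c:1](C2CCCC2)[c:2](C)[o:7]1`?

As drawn, from left to right, this step is a ring closure of a C-acyl nitrile ylide to an oxazole.

How many bonds are new? One bond forms, C5-O7, and no pair of bonded atoms is parted.

What is the molecule on the left? It is an open chain of the five labelled atoms: C5 is triply bonded to N9, N9 singly bonded to C1, C1 singly bonded to C2, and C2 doubly bonded to O7. N9 carries a formal positive charge and C1 a formal negative charge, which leaves the molecule neutral overall.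

What stands on the right? It is an oxazole, a five-membered ring of O7, C5, N9, C1 and C2 with no formal charge on any atom. Written with localised double bonds, C5-N9 drops to a double bond, C1-C2 rises to a double bond and C2-O7 drops to a single bond.

What sits at the reacting atoms? C5 bears a methyl group, C2 bears another, and C1 bears a cyclopentyl ring. N9 and O7 carry no substituent.

The geometries come from B3LYP-D3(BJ)/def2-SVP and stay the same at both levels; all energies are electronic energies in the gas phase; a reaction energy is the difference between the reactant and the product, each at its lowest located minimum.

At B3LYP-D3(BJ)/def2-SVP this step's reaction energy is -42.0 kcal/mol; at ωB97M-V/def2-TZVP it is -50.7 kcal/mol: the reaction energy shifts by -8.7 kcal/mol.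

Over 54 counted steps of this class, the shift has a median of -7.9 kcal/mol, eight of ten from -8.7 kcal/mol to -6.6 kcal/mol; among those counted, this step lies at the lower end of that span.

Given a further step of the class, take 7.9 kcal/mol off the value at B3LYP-D3(BJ)/def2-SVP, and the result estimates that step's reaction energy at ωB97M-V/def2-TZVP, allowing 1.3 kcal/mol, as far as that span reaches from the median; what the margin covers is the shift's spread among the counted steps, not the error of either level.

For this step the rule yields -42.0 kcal/mol less 7.9 kcal/mol, that is -49.9 kcal/mol; the value computed at ωB97M-V/def2-TZVP is -50.7 kcal/mol; the two values lie 0.8 kcal/mol apart, inside the margin; the rule aside, 8.7 kcal/mol separates the value at B3LYP-D3(BJ)/def2-SVP from the value at ωB97M-V/def2-TZVP.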